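I look at the drawing: `[N-:7]=[N+:4]=[O:6].COCC[C:1]#[CH:3]>>COCC[c:1]1[o:6][n:4][n:7][cH:3]1`. C3 bears one hydrogen. C1 bears a chain of two methylene groups that ends in a methoxy group. N4 stands between O6 and N7, and those two are the ends of the nitrous oxide. I commit to two new bonds, O6-C1 and N7-C3. The product is a ring of five atoms. As drawn, from left to right, this step is a 1,3-dipolar cycloaddition of nitrous oxide to an alkyne.

What should the climb cost? The forecaster reasoned that nitrous oxide would be a sluggish partner. It reasoned that bending a stable linear molecule should cost a great deal. The forecaster judged that alkynes would be poorer partners than alkenes here. It thought the remote ether oxygen would do little for the rate.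

And the energy released? The forecaster reasoned that the new bonds would be paid for with bonding lost in both partners. The forecaster judged the product ring to be weakly stabilized with its weak oxygen-nitrogen bond. It thought the stability of free nitrous oxide would reduce the release further. The step should still run downhill.

Now I need a number. The level is ωB97M-V/def2-TZVP//B3LYP-D3(BJ)/def2-SVP in the gas phase, the energies are given in electronic energy and a barrier is counted from the separated molecules, unless something else is named. The calculation gives a barrier that comes to 28.3 kcal/mol above the separated molecules, in electronic energy at ωB97M-V/def2-TZVP//B3LYP-D3(BJ)/def2-SVP in the gas phase. Concerning the height of the climb, the blind forecast of 32.0 kcal/mol for the barrier in electronic energy above the separated molecules at ωB97M-V/def2-TZVP//B3LYP-D3(BJ)/def2-SVP in the gas phase was 3.7 kcal/mol too high.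

I stay at the same saddle point and change the kind of energy. I write down a barrier that comes to 28.9 kcal/mol above the separated molecules, in electronic energy with zero-point energy at ωB97M-V/def2-TZVP//B3LYP-D3(BJ)/def2-SVP in the gas phase. Enthalpy is next, and I note a barrier that comes to 28.3 kcal/mol above the separated molecules, in enthalpy at ωB97M-V/def2-TZVP//B3LYP-D3(BJ)/def2-SVP in the gas phase. Now free energy, where I begin with a barrier that comes to 39.1 kcal/mol above the separated molecules, in free energy (harmonic, 1 atm) at ωB97M-V/def2-TZVP//B3LYP-D3(BJ)/def2-SVP in the gas phase. With the low modes treated after Grimme, I land on a barrier that comes to 39.7 kcal/mol above the separated molecules, in free energy (low modes after Grimme, 1 atm) at ωB97M-V/def2-TZVP//B3LYP-D3(BJ)/def2-SVP in the gas phase.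

The standard state remains. A standard state is the concentration of every dissolved species to which a free energy refers. I switch it. The harmonic treatment now comes to a barrier that comes to 37.2 kcal/mol above the separated molecules, in free energy (harmonic, 1 M) at ωB97M-V/def2-TZVP//B3LYP-D3(BJ)/def2-SVP in the gas phase. The Grimme treatment comes to a barrier that comes to 37.8 kcal/mol above the separated molecules, in free energy (low modes after Grimme, 1 M) at ωB97M-V/def2-TZVP//B3LYP-D3(BJ)/def2-SVP in the gas phase.

One question remains: from where do I count? Up to now the zero has been the separated molecules. I move the zero and find a barrier that comes to 30.9 kcal/mol above the complex of the two partners, in electronic energy at ωB97M-V/def2-TZVP//B3LYP-D3(BJ)/def2-SVP in the gas phase. For the free energy I find a barrier that comes to 34.6 kcal/mol above the complex of the two partners, in free energy (harmonic, 1 M) at ωB97M-V/def2-TZVP//B3LYP-D3(BJ)/def2-SVP in the gas phase. Counted from the complex of the two partners the barrier in electronic energy at B3LYP-D3(BJ)/def2-SVP in the gas phase is 3.6 kcal/mol higher than counted from the separated molecules. Keep basis-set superposition in mind: with a double-zeta basis, partners that sit close use each other's basis functions, so the complex and the saddle point both come out a few kcal/mol too low relative to the separated molecules.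

Now the end of the path, the ring itself. The step has a -46.9 kcal/mol reaction energy between the separate, relaxed molecules of the two sides, in electronic energy at ωB97M-V/def2-TZVP//B3LYP-D3(BJ)/def2-SVP in the gas phase. The blind forecast of -30.0 kcal/mol for the reaction energy in electronic energy between the separate, relaxed molecules of the two sides at ωB97M-V/def2-TZVP//B3LYP-D3(BJ)/def2-SVP in the gas phase was 16.9 kcal/mol too high. The path has a -43.3 kcal/mol reaction energy between the minima at the two ends of the path, in electronic energy at ωB97M-V/def2-TZVP//B3LYP-D3(BJ)/def2-SVP in the gas phase. I also note a -41.7 kcal/mol reaction energy between the minima at the two ends of the path, in electronic energy at B3LYP-D3(BJ)/def2-SVP in the gas phase.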